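In `N[CH:7]=[O:1].C=C(C)[CH:6](C)[NH2:4]>>N[CH2:7][OH:1].[H]/[N:4]=[C:6](\C)C(=C)C` the bonds to be made are C7-H6 and O1-H4, and the bonds to be broken are C6-H6 and N4-H4. In this step, as in every member of its class, a carbon-hydrogen bond forms, a hydrogen-oxygen bond forms, a carbon-hydrogen bond breaks, a hydrogen-nitrogen bond breaks, a carbon-nitrogen single bond becomes a double bond and a carbon-oxygen double bond becomes a single bond; the members are steps that start from two molecules, all from a public data set and recomputed here. Of a structure only the changing bonds, and which of them have an atom in common, decide on membership; 9 non-hydrogen atoms is the largest member's size. One partner, `N[CH:7]=[O:1]`, is formamide: its carbonyl carbon C7 bears an amino group and one hydrogen and is doubly bonded to O1, which has no other neighbour. The other partner, `C=C(C)[CH:6](C)[NH2:4]`, is a primary amine. Its carbon C6 carries H6, a methyl group, an isopropenyl group and the nitrogen N4, and N4 carries H4 and another hydrogen. In this step H6 passes from C6 to C7 and H4 passes from N4 to O1, both hydrogens going from the amine to formamide. At the saddle point the reacting atoms form a ring of six atoms: C7, O1, H4, N4, C6 and H6. New in `N[CH2:7][OH:1]`, aminomethanol, is the hydroxyl group O1-H4 on C7, which now bears two hydrogens, the amino group and O1. New in `[H]/[N:4]=[C:6](\C)C(=C)C` is the imine unit: C6 now bears no hydrogen, only the methyl group, the isopropenyl group and a double bond to N4, and N4 bears one hydrogen. Gas phase, electronic energies, barriers from the separated molecules; the geometries come from B3LYP-D3(BJ)/def2-SVP. Between B3LYP/def2-SVP and B3LYP-D3(BJ)/def2-SVP this step's barrier moves by -6.7 kcal/mol: from 43.2 kcal/mol to 36.5 kcal/mol. Of its class 47 steps are computed alike: for them that move has a median of -4.5 kcal/mol, and eight of ten lie between -6.1 kcal/mol and -3.6 kcal/mol: this step lies under the lower end of that span. For a next step of this class computed alike, add the class's median to its barrier at B3LYP/def2-SVP and allow 1.6 kcal/mol either way for the barrier at B3LYP-D3(BJ)/def2-SVP: eight of ten or more of the counted steps lay inside. Two distances for this step: 6.7 kcal/mol between its barriers at B3LYP/def2-SVP and at B3LYP-D3(BJ)/def2-SVP as they stand, 2.2 kcal/mol once the median is added (38.7 kcal/mol): the latter is outside the allowance. This step belongs to the 47 steps counted.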